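On the board we have the first reaction, `O[C@@H]1[C@@H:4]2[O:6]C[C@H:8]12>>O[C@@H]1[C-:4]=[O+:6]C[CH2:8]1`, and the second reaction, `[H]/N=C/[CH:5]([CH:7]=O)/[CH:9]=[CH:3]\C>>[H]/N=C/[CH:5]=[CH:9]/[CH:3](C)[CH:7]=O`. Going from electronic energy to free energy, does the gap between the barrier of the hydrogen shift that opens the bicyclic ether and that of the formyl shift along the imine chain stay open, or does it close?

We begin with the bicyclic ether and walk around its atoms. One carbon has no label; it bears the hydroxyl group and a hydrogen, and it is bonded to C4 and to C8. C4 and C8 are bonded to each other as well, so those three carbons make a three-membered ring. From C4 the path runs on through O6 to a methylene carbon, also without a label, and that methylene is bonded to C8. This gives a four-membered ring of C4, O6, the methylene carbon and C8. The two rings share one edge, the C8-C4 bond, and each end of that edge carries a hydrogen of its own: H4 on C4, an unlabelled one on C8.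

Let us read off what changes in the ether. C8-C4 breaks, and the two rings become one five-membered ring running through C4, O6, the methylene carbon, C8 and the carbon with the hydroxyl group. H4 changes its carbon: C4-H4 breaks and C8-H4 forms. O6-C4 rises to a double bond. The drawn product puts a formal negative charge on C4 and a formal positive charge on O6. C4 now carries no hydrogen, and C8 has become a methylene carbon. The hydroxyl group stays on its unlabelled carbon. What is new at the end is the charged pair C4 and O6, joined by a double bond, in a ring that was absent at the start.

The second reaction has no ring to open. Its open chain begins at a nitrogen that bears a hydrogen; the nitrogen is double bonded to an unlabelled imine carbon, and that carbon is bonded to C5. C5 is the branch point: it bears a hydrogen, the formyl group with its carbon C7, and C9. C9 is double bonded to C3, and C3 carries a methyl group. The chain therefore holds an imine, an aldehyde and a carbon-carbon double bond.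

In this chain the group that travels is the formyl group. C7-C5 breaks and C3-C7 forms, and the formyl group goes from C5 to C3. C3-C9 drops to a single bond and C9-C5 rises to a double bond. That new double bond stands right next to the imine carbon, and C3 ends up bearing both the methyl group and the formyl group. Each hydrogen stays on the atom that held it at the start, and the drawing shows no formal charge at either end.

Holding the two drawings next to each other, we find some common ground. In both, a carbon-carbon bond breaks, and in both a double bond stands at the end where the start has a single bond. The differences are plain too, and there are several. The bicyclic ether has two rings and ends with one, while the chain has none at either end. The ether holds a hydroxyl group and a ring oxygen; the chain holds a nitrogen and a formyl oxygen. What changes its place is one hydrogen in the bicyclic ether and a whole formyl group in the open chain.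

Looking from the bicyclic ether to the open chain, in the first reaction a hydrogen is among the atoms whose bonds form or break, in the second reaction none is; both start from one molecule and end as one; the two are paired because their electronic barriers lie within 5.0 kcal/mol, their heavy atoms within three, they share no molecule and are not of one class.

Each barrier is counted from the minimum at the reactant end of the path; all stand at ωB97M-V/def2-TZVP on geometries from B3LYP-D3(BJ)/def2-SVP in the gas phase. Temperature 298.15 K; zero-point and thermal terms from a frequency calculation at B3LYP-D3(BJ)/def2-SVP.

The barrier of the first reaction, kind by kind, in kcal/mol: 58.5 (electronic energy), 55.0 (with zero-point energy), 55.0 (enthalpy), 54.9 (free energy, harmonic, 1 atm), 54.9 (free energy, low modes after Grimme, 1 M). The barrier of the second reaction, kind by kind, in kcal/mol: 55.0 (electronic energy), 53.6 (with zero-point energy), 53.3 (enthalpy), 54.8 (free energy, harmonic, 1 atm), 54.3 (free energy, low modes after Grimme, 1 M).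

Moving the standard state from 1 atm to 1 M leaves both free-energy barriers as they are: in each reaction one species goes in and one saddle point comes out. Apart from the standard state, the last step moves the first reaction's barrier by 0.0 and the second's by -0.5 kcal/mol: the low modes' treatment after Grimme.

In electronic energy the first reaction's barrier is the higher by 3.5 kcal/mol; in free energy (low modes after Grimme, 1 M) the two lie within 1.0 kcal/mol of each other: the gap has closed to within that mark. Zero-point energy gives -2.1, the step to enthalpy +0.3, the step to free energy -1.6 and the last step +0.5 kcal/mol to the first reaction's barrier less the second's: in sum -2.9 kcal/mol, from +3.5 kcal/mol in electronic energy to +0.6 kcal/mol in free energy (low modes after Grimme, 1 M); a plus raises the first reaction's barrier against the second's. Of the four steps zero-point energy moves the gap most; in 74 of every 100 pairs of this kind (a hydrogen at the changing bonds in one reaction alone; both from one molecule to one) chosen as this one is, computed alike, in which one step leads at all, the same step leads. Zero-point energy shifts the first reaction's barrier by -3.5 and the second reaction's by -1.4 kcal/mol; the lower of the two steps is the first reaction's.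

C4-H4 sits on the ring-fusion carbon of the bicyclic ether, the carbon that also holds O6.

The drawings show six bonds to hydrogen at the start of the first reaction and nine at the start of the second. Above 2,500 cm-1 the first reaction has six modes in the reactant and five at the saddle point, the second nine and nine; in both the first count equals the number of bonds to hydrogen atoms; in the first reaction one bond to hydrogen breaks, C4-H4, and one such mode is missing at the saddle point; in the second reaction none breaks and none is missing. The first reaction's zero-point step has -4.6 from the modes above 2,500 cm-1 and +1.1 kcal/mol from all other modes together, the second's +0.5 and -1.9 kcal/mol: the part of the modes above 2,500 cm-1 is the lower in the first reaction. As in 79 of 100 pairs of this kind, the reaction with a hydrogen among the atoms whose bonds form or break has the lower zero-point step; this share is counted over all pairs of the kind, and asks only which zero-point step is the lower. The modes above 2,500 cm-1 are the stretches of the bonds to hydrogen; in the first reaction the hydrogen whose bond breaks has no such stretch at the saddle point, and that stretch's zero-point energy comes off the barrier; all other modes together close again 3.0 kcal/mol of the gap of 5.1 kcal/mol that the modes above 2,500 cm-1 put between the two zero-point steps.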